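`CC(=O)c1cccc([C:1]#[N+:4][S-:6])c1.Cl[C:9]#[CH:8]>>CC(=O)c1cccc(-[c:1]2[n:4][s:6][c:9](Cl)[cH:8]2)c1`

`COCc1cccc([C:1]#[N+:4][S-:6])c1.Cl[C:9]#[CH:8]>>COCc1cccc(-[c:1]2[n:4][s:6][c:9](Cl)[cH:8]2)c1`

One class holds both reactions shown: taken from left to right as drawn, either one is a 1,3-dipolar cycloaddition of a nitrile sulfide to an alkyne.

One group separates the two structures: the acetyl member carries an acetyl group on its benzene ring, and the methoxymethyl member carries a methoxymethyl group at that position. In the acetyl group, a carbonyl carbon is bonded to the benzene ring and bears a methyl group. In the methoxymethyl group, a methylene carbon is bonded to the benzene ring and is joined through oxygen to a methyl group. On the left-hand side of each reaction stand two molecules: an aryl nitrile sulfide, with the chain of C1, N4 and S6 attached to the benzene ring through C1, and the alkyne, in which C9 bears chlorine and C8 bears hydrogen. On the right-hand side stands one molecule, which contains a new five-membered ring. In both members two bonds form, C1-C8 and S6-C9, and they close the ring of C1, N4, S6, C9 and C8. The bonds C1-N4 and C8-C9, drawn triple on the left-hand side, stand as ring bonds on the right-hand side, and no pair of bonded atoms is parted. The changed group sits on neither a reacting atom nor an atom next to one. On the left-hand side it is attached meta to the ring carbon bearing C1, three bonds from C1. It keeps that position on the right-hand side, where C1 belongs to the new ring.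

Reaction energies are ranked with their signs, the more negative being the lower, and not ranked at 1.0 kcal/mol or less apart; one definition serves both members: right-hand side less left-hand side, taken between the separate, relaxed molecules of the two sides; reactants and products keep their gas-phase structures, and the solvent model is applied to these in a single-point calculation; the four reaction energies are electronic energies, computed at B3LYP-D3(BJ)/def2-SVP.

Taken in the gas phase, the reaction energy is -85.4 kcal/mol in the acetyl member's case and -84.3 kcal/mol in the methoxymethyl member's; the acetyl member's reaction energy is the lower of the two, by 1.1 kcal/mol.

The reaction energies in a conductor-like polarizable continuum model of acetonitrile are -81.9 kcal/mol (the acetyl member) and -80.8 kcal/mol (the methoxymethyl member); the acetyl member's reaction energy is the lower of the two, by 1.1 kcal/mol.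

The methoxymethyl member's reaction energy less the acetyl member's equals the energy of an exchange on paper, in which the methoxymethyl member's reaction runs forwards and the acetyl member's backwards.

The shifts from the gas phase to the conductor-like model of acetonitrile are +3.5 kcal/mol (the acetyl member) and +3.5 kcal/mol (the methoxymethyl member); the difference is +1.1 kcal/mol both times: unchanged to the tenth.

For 363 pairs from 281 reactions of the class, the median shift of a reaction energy is 3.5 kcal/mol in size, the median change of a difference 0.4 kcal/mol; eight in ten differences change by 1.0 kcal/mol or less; ranking is possible in the gas phase for 186 pairs: in the conductor-like model of acetonitrile the ranking comes out the same in 168, opposite in 6, too close to call in 12; this pair is part of that count.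

For a pair of the class that was not counted, estimate the difference in the conductor-like model of acetonitrile by the one in the gas phase; eight times out of ten the two lie within 1.0 kcal/mol; in 168 of the 186 ranked pairs the lower member stays the same; the 0.4 kcal/mol of a difference compares with 3.5 kcal/mol for a reaction energy on its own: at least double; the counts compare one setting with the other and give no verdict on the continuum model.

In this pair the difference is the same to the tenth at both settings, within the rule's 1.0 kcal/mol; in the gas phase as in the conductor-like model of acetonitrile, the lower reaction energy belongs to the acetyl member.

How often such an estimate holds was counted on some computed cases of the class; for further cases it may hold less often.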